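One bond has to be made and two have to be broken in `C[S@@:1]([CH2:2][CH3:5])=[N:7]S(=O)(=O)c1cccc(C(F)(F)F)c1>>[CH2:5]=[CH2:2].C[S:1][NH:7]S(=O)(=O)c1cccc(C(F)(F)F)c1`: H5-N7 forms, while H5-C5 and C2-S1 break. That list needs checking against the drawing. On the left, S1 carries a methyl group, the ethyl chain through C2 and C5, and a double bond to N7. N7 in turn carries the sulfonyl group with its benzene ring, and that ring bears a trifluoromethyl group. H5 is bonded to C5. On the right, the former H5 is bonded to N7, S1 keeps its methyl group and stays joined to N7, and C2 and C5 have left as the alkene. C5-C2 rises to a double bond, and S1-N7 drops to a single bond. The step drawn here, read from left to right, is a syn elimination of a sulfilimine over five centres, the nitrogen taking the beta hydrogen, giving an alkene and a sulfenamide.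

The drawing leaves open what a sceptic has to know next. How high is the barrier of this step? And how far does that number differ from level to level? The structures to ask this of are the saddle point and the minima on both sides, optimised at B3LYP-D3(BJ)/def2-SVP in the gas phase. Every other level is a single point on those structures. The level is B3LYP-D3(BJ)/def2-SVP in the gas phase and the energies are given in electronic energy, unless something else is named; a barrier is counted from the minimum at the reactant end of the path.

Four other levels are on hand. What does going to each of them do to the barrier? Begin with the two levels that keep the functional of the optimisation and change the basis set. In electronic energy in the gas phase, the change from B3LYP-D3(BJ)/def2-SVP to B3LYP-D3(BJ)/6-31G(d)//B3LYP-D3(BJ)/def2-SVP raises the barrier, counted from the minimum at the reactant end of the path, by 3.5 kcal/mol. Next comes the second of these two: in electronic energy in the gas phase, the change from B3LYP-D3(BJ)/def2-SVP to B3LYP-D3(BJ)/def2-TZVP//B3LYP-D3(BJ)/def2-SVP raises the barrier, counted from the minimum at the reactant end of the path, by 5.8 kcal/mol. Then the new functional, taken with the same two basis sets in the same order. In electronic energy in the gas phase, the change from B3LYP-D3(BJ)/def2-SVP to M06-2X/6-31G(d)//B3LYP-D3(BJ)/def2-SVP raises the barrier, counted from the minimum at the reactant end of the path, by 7.7 kcal/mol. The last of the four completes the set: in electronic energy in the gas phase, the change from B3LYP-D3(BJ)/def2-SVP to M06-2X/def2-TZVP//B3LYP-D3(BJ)/def2-SVP raises the barrier, counted from the minimum at the reactant end of the path, by 10.7 kcal/mol.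

A shift is a difference between two numbers, and a sceptic wants the numbers themselves. Keeping the structures of the saddle point and of the minima on both sides as B3LYP-D3(BJ)/def2-SVP gave them, the barrier in electronic energy above the minimum at the reactant end of the path in the gas phase is 22.4 kcal/mol at B3LYP-D3(BJ)/def2-SVP, 25.9 kcal/mol at B3LYP-D3(BJ)/6-31G(d), 28.2 kcal/mol at B3LYP-D3(BJ)/def2-TZVP, 30.1 kcal/mol at M06-2X/6-31G(d) and 33.1 kcal/mol at M06-2X/def2-TZVP.

One question remains: does the step release energy or take it up, once the alkene and the sulfenamide stand apart from the barrier? The step has a reaction energy in electronic energy between the minima at the two ends of the path at B3LYP-D3(BJ)/def2-SVP in the gas phase that comes to -5.3 kcal/mol. Then comes a reaction energy in electronic energy between the minima at the two ends of the path at B3LYP-D3(BJ)/6-31G(d)//B3LYP-D3(BJ)/def2-SVP in the gas phase that comes to -1.7 kcal/mol. Next stands a reaction energy in electronic energy between the minima at the two ends of the path at B3LYP-D3(BJ)/def2-TZVP//B3LYP-D3(BJ)/def2-SVP in the gas phase that comes to 0.7 kcal/mol. The two remaining levels give a reaction energy in electronic energy between the minima at the two ends of the path at M06-2X/6-31G(d)//B3LYP-D3(BJ)/def2-SVP in the gas phase that comes to -1.4 kcal/mol and a reaction energy in electronic energy between the minima at the two ends of the path at M06-2X/def2-TZVP//B3LYP-D3(BJ)/def2-SVP in the gas phase that comes to 1.6 kcal/mol.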